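Here is the problem for today: take the rearrangement `C/[CH:7]=[C:4](/O)[N:5](O)[CH2:1]C>>C[C@H:7](/[C:4](O)=[N:5]/O)[CH2:1]C`. How high is the barrier, and which of the two bonds that form and break, C1-N5 or C1-C7, is further along at the transition state? The convention for the answer is this: barriers are counted from the reactant as the data set optimised it on its own; unless something else is named they are given in electronic energy, in the gas phase, at B3LYP-D3/TZVP. The energies are the RGD1 data set's own, at B3LYP-D3/TZVP; the set assigned the saddle point to this reaction with a trained classifier and reports no path followed from it at a DFT level; bond orders and charges are ours, at B3LYP-D3(BJ)/def2-SVP on the data set's geometries.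

Now the solution, and you begin with the drawn structures. In the reactant `C/[CH:7]=[C:4](/O)[N:5](O)[CH2:1]C` the nitrogen N5 carries a hydroxyl group, the ethyl group through its methylene carbon C1, and the carbon C4. C4 bears a hydroxyl group of its own and is double-bonded to C7, which carries a methyl group. In the product `C[C@H:7](/[C:4](O)=[N:5]/O)[CH2:1]C` the ethyl group sits on C7, and N5 holds only its hydroxyl group and C4.

Which bonds change, then? C1-N5 breaks and C1-C7 forms. Between the same two pictures N5-C4 rises to a double bond, and C4-C7 drops to a single bond. What stays as it was? Both hydroxyl groups and both methyl groups.

What kind of transition state does that give you? Count the reacting atoms: C1, N5, C4 and C7. They make a ring of four atoms, with the methylene carbon held between the nitrogen and the carbon.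

How close is C1 to each of its two partners there? The calculation gives C1-C7 at 2.57 Å and C1-N5 at 2.16 Å at the transition state.

Lengths to nitrogen and to carbon are different things, so you ask for bond orders as well. A word on terms: by bond order is meant the Wiberg bond order in the IAO basis, by charge the IAO charge, at B3LYP-D3(BJ)/def2-SVP on the data set's geometries. At the saddle point the calculation finds a C1-C7 bond order of 0.37 at the transition state and a C1-N5 bond order of 0.37. How far has each bond come, measured against its own change? On that count, C1-C7 has made 37% of its change in bond order, and C1-N5 has made 63% of its change in bond order. The calculation's verdict on the pair: C1-N5 is further along than C1-C7 at the transition state. And the remaining two bonds of the ring? They show an N5-C4 bond order of 1.54 at the transition state and a C4-C7 bond order of 1.26.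

How high is the climb? The calculation gives a barrier in electronic energy at B3LYP-D3/TZVP in the gas phase (above the reactant as the data set optimised it on its own) that comes to 74.0 kcal/mol. Where does the product lie? The calculation gives a reaction energy of -18.1 kcal/mol in electronic energy at B3LYP-D3/TZVP in the gas phase (between the molecules of the two sides, each as the data set optimised it on its own). And the way back? For that the calculation gives a reverse barrier in electronic energy at B3LYP-D3/TZVP in the gas phase (above the product as the data set optimised it on its own) that comes to 92.1 kcal/mol.

Answer: a barrier of 74.0 kcal/mol in electronic energy at B3LYP-D3/TZVP in the gas phase (above the reactant as the data set optimised it on its own); C1-N5 further along than C1-C7 at the transition state.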